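`Fc1ccc([N:3]=[N+:6]=[N-:9])cc1.C[C:4]#[C:2]c1ccoc1`

Five atoms form the ring in which the bonds change at the saddle point: N3, N6 and N9 of the azide chain, and C4 and C2 of the carbon-carbon triple bond, in the reaction `Fc1ccc([N:3]=[N+:6]=[N-:9])cc1.C[C:4]#[C:2]c1ccoc1>>C[c:4]1[n:3](-c2ccc(F)cc2)[n:6][n:9][c:2]1-c1ccoc1`. As drawn, from left to right, this step is a 1,3-dipolar cycloaddition of an azide to an alkyne. The drawn structures fix the connections. N3 carries the fluorophenyl group, N9 is the terminal nitrogen of the chain, and N6 stands between them with its formal positive charge. On the other partner, C4 carries the methyl group and C2 carries the furan ring. Two bonds form: N3-C4 and N9-C2. C4-C2 is drawn as a triple bond in the reactant and is no longer drawn as one in the product. No atom leaves, so the product holds every atom of both reactants.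

The drawing gives connections and no energies. How high is the barrier to this change, and what is the reaction energy? How far do these two numbers differ from one level to another on the same structures? The saddle point and the minima on both sides were optimised at B3LYP-D3(BJ)/def2-SVP in gas phase, and every other level named below is a single point on those structures. What follows is electronic energy at B3LYP-D3(BJ)/def2-SVP in the gas phase, with each barrier counted from the separated molecules, wherever nothing else is named. The step faces a 15.7 kcal/mol barrier above the separated molecules, in electronic energy at B3LYP-D3(BJ)/def2-SVP in the gas phase. Between its two sides the calculation places a reaction energy of -68.9 kcal/mol between the separate, relaxed molecules of the two sides, in electronic energy at B3LYP-D3(BJ)/def2-SVP in the gas phase.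

The next level to examine differs from the geometry's own in its basis set alone. What does that change give? The step now faces a 19.2 kcal/mol barrier above the separated molecules, in electronic energy at B3LYP-D3(BJ)/def2-TZVP//B3LYP-D3(BJ)/def2-SVP in the gas phase. The two sides stand apart by a reaction energy of -61.8 kcal/mol between the separate, relaxed molecules of the two sides, in electronic energy at B3LYP-D3(BJ)/def2-TZVP//B3LYP-D3(BJ)/def2-SVP in the gas phase. As for the shift, going from B3LYP-D3(BJ)/def2-SVP to B3LYP-D3(BJ)/def2-TZVP//B3LYP-D3(BJ)/def2-SVP, in electronic energy in the gas phase, raises the barrier, counted from the separated molecules, by 3.5 kcal/mol.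

Two further levels keep that basis set and bring in a different functional each. What do they give for this saddle point? The first of them assigns the step a 19.0 kcal/mol barrier above the separated molecules, in electronic energy at PBE0-D3(BJ)/def2-TZVP//B3LYP-D3(BJ)/def2-SVP in the gas phase. Its single points on the minima yield a reaction energy of -72.1 kcal/mol between the separate, relaxed molecules of the two sides, in electronic energy at PBE0-D3(BJ)/def2-TZVP//B3LYP-D3(BJ)/def2-SVP in the gas phase. Here the shift is plain: going from B3LYP-D3(BJ)/def2-SVP to PBE0-D3(BJ)/def2-TZVP//B3LYP-D3(BJ)/def2-SVP, in electronic energy in the gas phase, raises the barrier, counted from the separated molecules, by 3.3 kcal/mol.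

The remaining level assigns the same saddle point a 21.3 kcal/mol barrier above the separated molecules, in electronic energy at ωB97M-V/def2-TZVP//B3LYP-D3(BJ)/def2-SVP in the gas phase. For the two sides of the reaction it yields a reaction energy of -70.8 kcal/mol between the separate, relaxed molecules of the two sides, in electronic energy at ωB97M-V/def2-TZVP//B3LYP-D3(BJ)/def2-SVP in the gas phase. Finally, going from B3LYP-D3(BJ)/def2-SVP to ωB97M-V/def2-TZVP//B3LYP-D3(BJ)/def2-SVP, in electronic energy in the gas phase, raises the barrier, counted from the separated molecules, by 5.6 kcal/mol.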